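One group differs between the two reactions: the methyl group of `CC1=CC=CC1` gives way to the cyano group of `N#CC1=CC=CC1`, and the partner `CC=O` stays as it is. With the atoms labelled, the methyl reaction is `C[C:6]1=[CH:7][CH:8]=[CH:5]C1.C[CH:4]=[O:9]>>C[C@@:6]12C[C@@H:5]([CH:8]=[CH:7]1)[C@H:4](C)[O:9]2` and the cyano reaction is `N#C[C:6]1=[CH:7][CH:8]=[CH:5]C1.C[CH:4]=[O:9]>>C[C@@H:4]1[C@@H:5]2C[C@@:6](C#N)([CH:7]=[CH:8]2)[O:9]1`.

Where does the group sit relative to the bonds that change? It stands on C6, a reacting atom. C6 gains a bond to O9, and C5, at the other end of the diene, gains a bond to C4. Those are the two bonds that form. Meanwhile C4-O9 drops to a single bond, C7-C6 and C5-C8 drop to single bonds, and C8-C7 rises to a double bond.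

So a group has been exchanged on an atom that gains a bond, and several things have to be known. Does the exchange alter the barrier at all, and in which direction? Does its effect stop at C6-O9, or does it reach C5-C4 as well? Where does each reaction end?

A sceptic begins with the barrier and wants its terms stated: barriers are counted from the separated molecules; unless something else is named they are given in electronic energy, in the gas phase, at ωB97M-V/def2-TZVP//B3LYP-D3(BJ)/def2-SVP. The members are compared by their exo transition states, and the endo ones are left out. For this pair, from the methyl member to the cyano member the barrier in electronic energy above the separated molecules at ωB97M-V/def2-TZVP//B3LYP-D3(BJ)/def2-SVP in the gas phase goes up by 6.8 kcal/mol, from 19.5 kcal/mol to 26.3 kcal/mol.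

That number leaves the saddle points still to be inspected, bond by bond. By bond order is meant the Wiberg bond order in the IAO basis, by charge the IAO charge, at B3LYP-D3(BJ)/def2-SVP.

The group stands on C6, so the bond to examine next is C6-O9. How long is it in each member? The optimised structures have C6-O9 at 2.11 Å at the transition state of the methyl member and C6-O9 at 2.08 Å at the transition state of the cyano member. Now C5-C4, at the other end of the diene: C5-C4 at the transition state of the methyl member, 1.96 Å, is longer than that bond at the transition state of the cyano member, 1.91 Å.

Lengths of two different bonds say little until each member is judged on its own terms. Which new bond has come further? In the calculation, C5-C4 is further along than C6-O9 at the transition state of the methyl member. For the other structure, at the transition state of the cyano member, C6-O9 is less advanced than C5-C4. And where on the path do these saddle points stand? Here the transition state is central in both members.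

What charge sits on C6, the atom that carries the group? Computed side by side, the charge on C6 at the transition state of the methyl member, 0.16 e, is more positive than that at the transition state of the cyano member, 0.09 e. And on O9, the atom arriving at C6? There, the charge on O9 at the transition state of the cyano member, -0.47 e, is more positive than that at the transition state of the methyl member, -0.50 e. For the two carbons of the other new bond, the two members are about the same in the charge on C5 and the charge on C4, all at the transition state.

Where does each reaction end? The reaction energy in electronic energy between the separate, relaxed molecules of the two sides at ωB97M-V/def2-TZVP//B3LYP-D3(BJ)/def2-SVP in the gas phase for the cyano member, -5.9 kcal/mol, is higher than that for the methyl member, -13.0 kcal/mol.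

One check remains: what do the two barriers look like at the level used for the geometries? The barrier in electronic energy above the separated molecules at B3LYP-D3(BJ)/def2-SVP in the gas phase for the methyl member, 16.2 kcal/mol, is lower than that for the cyano member, 23.4 kcal/mol.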